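`C[B:8](C)[CH2:9]/[CH:6]=[CH:1]\c1ccc([N+](=O)[O-])cc1`

A: Start with what sits on the reacting atoms. B8 carries two methyl groups and the methylene carbon C9. C9 is joined to C6, C6 is double-bonded to C1, and C1 bears a hydrogen and a para-nitrophenyl group. The step as drawn is `C[B:8](C)[CH2:9]/[CH:6]=[CH:1]\c1ccc([N+](=O)[O-])cc1>>C[B:8](C)[C@H:1](c1ccc([N+](=O)[O-])cc1)[CH:6]=[CH2:9]`.

B: Which bonds change between the two sides?

A: B8-C1 forms and B8-C9 breaks. C9-C6 rises to a double bond and C6-C1 drops to a single bond. The two methyl groups stay on B8 throughout, and the nitrophenyl group stays on C1. On the right-hand side, boron sits on the carbon that bears that group, and C9 is a methylene end.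

A: As drawn, from left to right, this step is a 1,3-borotropic shift of an allylboron compound.

B: Where do the structures of the path come from?

A: The saddle point and the minima on both sides were optimised at B3LYP-D3(BJ)/def2-SVP in the gas phase. Every other level here is a single point on those structures.

B: What is open, then?

A: How high is the saddle point above the reactant? How much energy separates the two sides? How far does each number differ from level to level?

B: Begin with the barrier at the level of the optimisation.

A: Barriers are counted from the reactant at its lowest located minimum; unless something else is named they are given in electronic energy, in the gas phase, at B3LYP-D3(BJ)/def2-SVP. The calculation gives a 16.7 kcal/mol barrier in electronic energy above the reactant at its lowest located minimum at B3LYP-D3(BJ)/def2-SVP in the gas phase for this step. Next comes a reaction energy of 5.3 kcal/mol in electronic energy between the separate, relaxed molecules of the two sides at B3LYP-D3(BJ)/def2-SVP in the gas phase.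

B: And ωB97X-D/def2-SVP, which keeps the basis set of the optimisation?

A: That single point yields a 13.7 kcal/mol barrier in electronic energy above the reactant at its lowest located minimum at ωB97X-D/def2-SVP//B3LYP-D3(BJ)/def2-SVP in the gas phase. Beside it stands a reaction energy of 4.5 kcal/mol in electronic energy between the separate, relaxed molecules of the two sides at ωB97X-D/def2-SVP//B3LYP-D3(BJ)/def2-SVP in the gas phase. In electronic energy in the gas phase, the change from B3LYP-D3(BJ)/def2-SVP to ωB97X-D/def2-SVP//B3LYP-D3(BJ)/def2-SVP lowers the barrier, counted from the reactant at its lowest located minimum, by 3.0 kcal/mol.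

B: Keep that functional and change the basis set: what does ωB97X-D/6-311+G(d,p) give?

A: Here the saddle point comes out with a 15.2 kcal/mol barrier in electronic energy above the reactant at its lowest located minimum at ωB97X-D/6-311+G(d,p)//B3LYP-D3(BJ)/def2-SVP in the gas phase. For the two sides there is a reaction energy of 4.4 kcal/mol in electronic energy between the separate, relaxed molecules of the two sides at ωB97X-D/6-311+G(d,p)//B3LYP-D3(BJ)/def2-SVP in the gas phase. In electronic energy in the gas phase, the change from B3LYP-D3(BJ)/def2-SVP to ωB97X-D/6-311+G(d,p)//B3LYP-D3(BJ)/def2-SVP lowers the barrier, counted from the reactant at its lowest located minimum, by 1.5 kcal/mol.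

B: Now another functional, with def2-SVP as its basis set again: PBE0-D3(BJ)/def2-SVP?

A: The computed climb is an 11.2 kcal/mol barrier in electronic energy above the reactant at its lowest located minimum at PBE0-D3(BJ)/def2-SVP//B3LYP-D3(BJ)/def2-SVP in the gas phase. With it goes a reaction energy of 5.1 kcal/mol in electronic energy between the separate, relaxed molecules of the two sides at PBE0-D3(BJ)/def2-SVP//B3LYP-D3(BJ)/def2-SVP in the gas phase. In electronic energy in the gas phase, the change from B3LYP-D3(BJ)/def2-SVP to PBE0-D3(BJ)/def2-SVP//B3LYP-D3(BJ)/def2-SVP lowers the barrier, counted from the reactant at its lowest located minimum, by 5.5 kcal/mol.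

B: That leaves one last single point, where functional and basis set both differ from those of the optimisation.

A: This single point has a 12.2 kcal/mol barrier in electronic energy above the reactant at its lowest located minimum at M06-2X/def2-TZVP//B3LYP-D3(BJ)/def2-SVP in the gas phase. For the two sides it has a reaction energy of 4.2 kcal/mol in electronic energy between the separate, relaxed molecules of the two sides at M06-2X/def2-TZVP//B3LYP-D3(BJ)/def2-SVP in the gas phase. In electronic energy in the gas phase, the change from B3LYP-D3(BJ)/def2-SVP to M06-2X/def2-TZVP//B3LYP-D3(BJ)/def2-SVP lowers the barrier, counted from the reactant at its lowest located minimum, by 4.5 kcal/mol.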